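`C=C[N:2]([C:1](=C)N)[CH2:3][N:4](N)N`

N4-C1, C1-N2, N4-C3 and C3-N2: what has to be made and broken at these four bonds in `C=C[N:2]([C:1](=C)N)[CH2:3][N:4](N)N>>C=C[N:2]=[CH2:3].C=[C:1](N)[N:4](N)N`? The class of this step gathers steps that start from one molecule, drawn from a public data set and recomputed alike, in each of which, as here, a carbon-nitrogen bond forms, two carbon-nitrogen bonds break and a carbon-nitrogen single bond becomes a double bond. Of a structure only the changing bonds, and which of them have an atom in common, decide on membership; 10 non-hydrogen atoms is the largest member's size.

What is the starting molecule? It is a single branched open chain, neutral and free of any ring as drawn, with five carbon and five nitrogen atoms. N2 is a tertiary nitrogen: its three neighbours are C1, C3 and the inner carbon of a vinyl group. C1 carries an amino group and a double bond to a terminal methylene carbon. C3 is a methylene carbon that bridges N2 and N4. N4 carries two amino groups, each joined to it through a nitrogen-nitrogen bond.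

Which bonds go, and which one comes? The N4-C1 bond forms, and the C1-N2 and N4-C3 bonds break. At the saddle point C1, N2, C3 and N4 form a ring of four atoms.

What comes out? Two molecules, each neutral and open-chained as drawn. C3-N2 rises to a double bond, and `C=C[N:2]=[CH2:3]` is an imine in which N2 has two neighbours, C3 and the vinyl carbon, and C3 is a terminal methylene carbon. In `C=[C:1](N)[N:4](N)N` the new bond puts C1 on N4: C1 now bears N4, the amino group and its methylene carbon, and N4 bears C1 and two amino groups.

Gas phase, electronic energies, barriers from the minimum at the reactant end of the path; the geometries come from B3LYP-D3(BJ)/def2-SVP. From B3LYP/def2-SVP to B3LYP-D3(BJ)/def2-SVP this step's barrier goes from 61.1 kcal/mol to 59.8 kcal/mol: by -1.3 kcal/mol. That move has a median of -0.7 kcal/mol in its class (162 steps computed alike) and runs from -1.6 kcal/mol to +0.2 kcal/mol in eight of ten: this step lies inside that span. Here the allowance outweighs the class's median move, -0.7 kcal/mol; the barrier at B3LYP-D3(BJ)/def2-SVP of a next step computed alike is estimated by its barrier at B3LYP/def2-SVP with the class's median added, give or take 0.9 kcal/mol: in the class itself that held for eight of ten or more of the steps. If nothing is added, this step's barrier at B3LYP/def2-SVP is 1.3 kcal/mol off the one at B3LYP-D3(BJ)/def2-SVP; adding the median gives 60.4 kcal/mol and leaves 0.6 kcal/mol: within the allowance. This step is one of the 162 steps counted.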